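What does it cost to put an allyl group on the ring nitrogen of this fused heteroarene? The step as drawn is `N#Cc1c[n:8]c2c(sc(N3CCC(CC3)N3CCCCC3)n2)c1.C=C[CH2:3][Br:5]>>C1C(N2CCCCC2)CCN(C1)c1nc2c(cc(c[n+:8]2[CH2:3]C=C)C#N)s1.[Br-:5]`. In kind, the step is a displacement of halide from an alkyl halide by a pyridine-type nitrogen.

The substrate is built from two fused rings: a six-membered ring holding N8, and a five-membered ring holding sulfur and a second nitrogen. N8 carries no substituent in the substrate. The cyano group sits on the ring carbon two bonds from N8, and the carbon between sulfur and the second nitrogen carries two linked piperidine rings. In the allyl bromide, C3 is a methylene carbon bearing Br5 and a vinyl group. One bond forms, N8-C3, and one breaks, C3-Br5. In the product, N8 carries a formal positive charge and Br5 stands alone as bromide.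

This leaves several open questions. How close is N8 to C3 in the transition structure, how far is Br5 from C3, and do the three atoms line up? The allyl bromide has C3-Br5 of length 1.97 Å in the path's first minimum. The optimised transition state has 1.90 Å for N8-C3 and 2.60 Å for C3-Br5 in the transition state, along with an angle N8-C3-Br5 of 169° in the transition state. The product side shows N8-C3 measuring 1.46 Å at the path's product end.

How far has each bond changed at the saddle point? Here, GFN2-xTB yielded both the charges and the Wiberg bond orders. The calculation shows an N8-C3 bond order of 0.41 at the transition state and a C3-Br5 bond order of 0.39.

Which partner supplies the electrons? The substrate has given up charge at the saddle point, and the allyl bromide has taken up charge at the saddle point.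

Now the energy. For this step, the scale is gas-phase electronic energy, from the isolated molecules, save where noted. Behind the geometries and energies stands OrbMol v2, a neural network potential. The computed step comes out with a 25.9 kcal/mol barrier. The path was followed from a single initial conformer. The potential imitates ωB97M-V with def2-TZVPD.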